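`O=[C:3]=[CH:6]Br.c1csc([CH:2]=[O:7])c1`

Start with the bonds that have to be made, C6-C2 and C3-O7, both labelled in this reaction: `O=[C:3]=[CH:6]Br.c1csc([CH:2]=[O:7])c1>>O=[C:3]1[C@@H:6](Br)[C@@H:2](c2cccs2)[O:7]1`. On the left stands `O=[C:3]=[CH:6]Br`, a ketene: C3 is its central carbon, with an unlabelled oxygen on one side and C6 on the other, and C6 is its terminal carbon. Beside it stands `[O:7]=[CH:2]c1cccs1`, an aldehyde: C2 is the formyl carbon and O7 is its oxygen. On the right stands `O=C1O[C@H](c2cccs2)[C@@H]1Br`, which holds a four-membered ring with one oxygen in it. As drawn, from left to right, this step is a [2+2] cycloaddition of a ketene with a carbonyl compound to a beta-lactone.

So what changes, atom by atom? C6, the terminal carbon of the ketene, takes up C2, the aldehyde carbon: C6-C2 forms. C3, the central carbon, takes up O7, the aldehyde oxygen: C3-O7 forms. Does any bond break outright? As drawn, none does. C6-C3 drops to a single bond, and C2-O7 drops to a single bond, so the atoms of each pair stay joined. Now walk round the ring of the product with me: C3 to C6, C6 to C2, C2 to O7, and O7 back to C3.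

What does each reacting atom carry? Take C6 to begin with: it bears a bromine and a hydrogen, on the left of the arrow and on the right. And C2? It bears a hydrogen and the thiophene ring, joined through the ring carbon next to sulfur. The thiophene ring itself stays as drawn on both sides. C3 bears no hydrogen; it holds the unlabelled oxygen by a double bond on both sides of the arrow. O7 bears nothing else: in the aldehyde it is bound to C2 alone, and in the product it stands between C2 and C3. What, then, are the neighbours in the product? The bromine on C6 stands next to the thiophene ring on C2, and C6 also joins C2 to the carbon C3 with its doubly bound oxygen. The drawn product carries two stereocentres, C6 and C2.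

How far a bond has come means the share that it has made of its change in Wiberg bond order between the path's two ends; energies are electronic, at B3LYP-D3(BJ)/def2-SVP, in the gas phase, counted from the complex of the two partners. 19.7 kcal/mol up to the saddle point, -22.5 kcal/mol from end to end of the path. The saddle point in numbers: C6-C2 2.54 Å (bond order 0.19) and C3-O7 1.62 Å (bond order 0.59). At the saddle point the two forming bonds have come 38% of their way on the mean; its class, 342 steps computed alike, has a median of 34%, with eight of ten from 29% to 41%: this step lies inside that span. Halved at the median of their reaction energies, -30.7 kcal/mol, these steps show a median of 32% at the saddle points of the more downhill half and of 36% in the other half: 4 points apart, the more downhill half the less far along, but step by step the tie is weak (a correlation of +0.33 between reaction energy and progress; under +0.50): in this class the two halves do not part clearly; this step is of the less downhill half. Three classes, computed alike and ordered by their median reaction energies, each with that median and, behind it, the median of how far the bonds have come at its saddle points: a 1,3-dipolar cycloaddition of a nitrile ylide to an alkyne, 46 steps: -91.5 kcal/mol, 16%; this step's class, 342 steps: -30.7 kcal/mol, 34%; a retro-Diels-Alder loss of an alkyne from a 7-oxanorbornadiene to a furan, 90 steps: +11.2 kcal/mol, 60%. Eight of ten or more of the steps of this step's class keep within 7 points of its median; allow for as much on a next step of the class.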